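`C=C[N:4]=[N+:8]=[N-:3].CC(=O)OCC[C:2]#[CH:9]>>C=C[n:4]1[n:8][n:3][c:2](CCOC(C)=O)[cH:9]1`

`C=C[N:4]=[N+:8]=[N-:3].CCOC[C:2]#[CH:9]>>C=C[n:4]1[n:8][n:3][c:2](COCC)[cH:9]1`

The two reactions drawn here belong to one class: read from left to right, each is a 1,3-dipolar cycloaddition of an azide to an alkyne.

One thing differs between the two drawings: the chain on the alkyne. In the acetoxymethyl member, C2 carries two methylene groups in a row, and the second one holds the oxygen of an acetate ester. In the ethoxy member, C2 carries one methylene group, and that one holds the oxygen of an ethyl ether. The azide is the same molecule in both: vinyl azide, with the vinyl group on N4, N8 in the middle and N3 at the free end. Each alkyne is terminal: C9 carries the hydrogen and C2 carries the chain. Two new bonds form, N4-C9 and N3-C2, and they tie the two end nitrogens of the azide to the two alkyne carbons. No bond breaks as drawn. The chain that differs hangs on C2, an atom that gains a bond, and the oxygen of each chain stands further off along it. Each product is a triazole, a five-membered ring of three nitrogens and two carbons. In that product the vinyl group stays on N4, C9 keeps its hydrogen, and the chain stays on C2.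

For either member a barrier is the height above the separated molecules; the geometries come from B3LYP-D3(BJ)/def2-SVP for both levels; the numbers compared are electronic energies in the gas phase; which barrier is the lower is said only for gaps over 1.0 kcal/mol. The barriers at B3LYP/def2-SVP are 21.0 kcal/mol for the acetoxymethyl member and 19.1 kcal/mol for the ethoxy member: the ethoxy member has the lower one, by 1.9 kcal/mol. At B3LYP-D3(BJ)/def2-SVP, the acetoxymethyl member has a barrier of 14.2 kcal/mol and the ethoxy member one of 13.8 kcal/mol: the two lie 0.4 kcal/mol apart, too close to call. From B3LYP/def2-SVP to B3LYP-D3(BJ)/def2-SVP the acetoxymethyl member's barrier moves by -6.8 kcal/mol and the ethoxy member's by -5.3 kcal/mol; the gap, the ethoxy member's barrier less the acetoxymethyl member's, goes from -1.9 kcal/mol to -0.4 kcal/mol: a move of 1.5 kcal/mol. Across 420 counted pairs of 327 reactions in this class, a gap moves by 0.6 kcal/mol in the median where a barrier moves by 6.4 kcal/mol (sizes alone), and by 1.4 kcal/mol or less in eight pairs of ten; of the 213 pairs whose gap is called at B3LYP/def2-SVP, the order is kept at B3LYP-D3(BJ)/def2-SVP by 163, turned round by 7 and too close to call for 43; the count holds this pair too. Where a further pair of the class comes in, carry the gap over from B3LYP/def2-SVP to B3LYP-D3(BJ)/def2-SVP unchanged and allow 1.4 kcal/mol, which covers eight cases of ten; against a gap's 0.6 kcal/mol, a barrier's own median move is 6.4 kcal/mol: twice as much or more; these numbers are on the change of level alone, not on how true either level is. Here the gap moves by 1.5 kcal/mol and so lies beyond the 1.4 kcal/mol that eight of ten keep; the order of the two is called at B3LYP/def2-SVP and too close to call at B3LYP-D3(BJ)/def2-SVP.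

How often such an estimate holds was counted on some computed cases of the class; for further cases it may hold less often.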